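What sits on the reacting atoms? You can read that straight off the two structures: `CCC[CH2:4][OH:9].C/[N:6]=[CH:2]/c1ccoc1>>CCC[CH:4]=[O:9].C[NH:6][CH2:2]c1ccoc1`. As drawn, from left to right, this step is an uncatalysed transfer of two hydrogens from an alcohol to an imine. Take the molecule on the left, a straight four-carbon alcohol. Its reacting carbon, C4, carries the propyl chain, the hydroxyl oxygen O9, the hydrogen H4 and one further hydrogen, and O9 carries H9. Now take the imine. Its carbon, C2, carries one hydrogen and a furan ring, joined through a ring carbon that is not a neighbour of the ring oxygen. Its nitrogen, N6, carries a methyl group. Neither molecule has a formal charge. Which bonds must change? H4-C4 breaks and H4-C2 forms, while O9-H9 breaks and H9-N6 forms. C4-O9 rises to a double bond, and C2-N6 drops to a single bond. And what is new on the right? You now have an aldehyde, with its carbonyl group at C4, and a secondary amine, with a new methylene group at C2 and a new hydrogen on N6. On geometries from B3LYP-D3(BJ)/def2-SVP throughout: electronic energies in the gas phase, with barriers from the separated molecules. From B3LYP-D3(BJ)/def2-SVP to B3LYP-D3(BJ)/def2-TZVP this step's barrier goes from 20.7 kcal/mol to 25.3 kcal/mol: by +4.6 kcal/mol. The median move among 188 steps of its class computed alike is +5.7 kcal/mol; eight of ten moves range from +4.9 kcal/mol to +6.7 kcal/mol: this step lies under the lower end of that span. The class's median added to the barrier at B3LYP-D3(BJ)/def2-SVP estimates the barrier at B3LYP-D3(BJ)/def2-TZVP for a next step computed alike, 1.0 kcal/mol being the allowance: the sum lay that near in eight of ten or more of the steps counted. If nothing is added, this step's barrier at B3LYP-D3(BJ)/def2-SVP is 4.6 kcal/mol off the one at B3LYP-D3(BJ)/def2-TZVP; the sum with the median, 26.4 kcal/mol, is 1.1 kcal/mol off, outside the allowance. None of the 188 steps counted is this step.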